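We need one bond made and one bond broken in this drawing: `C1CCCC(C1)Cn1c2c[c:3]([Cl:6])c(SCC)cc2nc1Cc1ccc(cc1)OCC.c1ccc[c:4](c1)[O-:9]>>C(c1nc2cc(SCC)[c:3](cc2n1CC1CCCCC1)[O:9][c:4]1ccccc1)c1ccc(OCC)cc1.[Cl-:6]`. C3-O9 forms and C3-Cl6 breaks. Let us read the atoms. In the substrate, C3 is a carbon of the six-membered ring fused to the five-membered ring, it carries Cl6, and its neighbour on that ring carries the ethylthio group. In the phenoxide, O9 sits on C4 and bears the negative charge. On the product side that charge stands on Cl6, now a chloride ion, and O9 links C3 to C4.

What happens here is an attack by an anionic nucleophile on a halogen-bearing aromatic carbon.

How high is the saddle point between these two sides? And when we say "the barrier", which kind of energy do we mean, and where do we put the zero?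

Let us fix our convention: the scale is gas-phase electronic energy, from the separate molecules, if nothing else is said. The neural network potential OrbMol v2 supplied both energies and geometries.

The calculation gives the step a 6.4 kcal/mol barrier in electronic energy above the separate molecules. The barrier comes from a single initial conformer.

Now we change the kind of energy and go straight from the bare electronic energy to free energy. One term needs a word from us. The treatment of low modes after Grimme gives each vibration an entropy between that of a harmonic oscillator and that of a free rotor, closer to the rotor the softer the vibration, while zero-point energy and enthalpy stay harmonic. Free energy (298 K and 1 atm, low modes after Grimme) instead of electronic energy raises the barrier counted from the separate molecules by 13.8 kcal/mol. Our board now carries a 20.2 kcal/mol barrier in free energy above the isolated molecules.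

What about the zero itself? With two partners, we have two places to begin the count, and the saddle point stays the same one. From the complex of both partners the electronic barrier is 26.1 kcal/mol higher than from the separated molecules. We write up a 32.5 kcal/mol barrier in electronic energy above the complex of both partners. Beside it goes a 32.1 kcal/mol barrier in free energy above the two partners' complex.

Where does the step lead? The computation gives a reaction energy that comes to -12.8 kcal/mol in electronic energy from one end of the path to the other, the products lying together as one complex (a count from the complex of the reactants, not from the separated molecules). The potential was built to copy ωB97M-V in def2-TZVPD. To agree with DFT on like steps, the energy of the saddle point was lowered by three tenths of a kcal/mol.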